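How high is the barrier of this step, and which number should I call the barrier?

Let us read the step as drawn: `CC/[N:7]=[C:8](\c1ccco1)[N:2](C)[C:6](C)=O>>CC[N:7](/[C:8](c1ccco1)=[N:2]/C)[C:6](C)=O`. On the left, C8 carries a furan ring and stands between two nitrogens. N7 bears an ethyl group and a double bond to C8, and N2 bears a methyl group and the acetyl group through C6. On the right, C6 is bonded to N7, and N2, still with its methyl group, is doubly bonded to C8. C6-N7 forms and C6-N2 breaks. C8-N7 drops to a single bond and N2-C8 rises to a double bond.

As drawn, from left to right, this step is a 1,3-shift of an acyl group between the two nitrogens of an amidine.

What would you expect from those structures alone? One would expect N7 to reach C6 across a tight cyclic arrangement of N2, C6, N7 and C8. The forecaster reasoned that the acetyl group had to twist out of conjugation with N2. It reasoned that N7 was an imine nitrogen of moderate basicity. The forecaster reasoned that bond breaking and bond making had to occur together. For the two ends of the step, the forecaster reasoned that swapping the acylated nitrogen changed only which alkyl group sat beside the acetyl group. It expected the two sides to lie close in energy, with the product the less stable one.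

Now for the energies, and one convention comes ahead of them: barriers are counted from the reactant at its lowest located minimum; unless something else is named they are given in electronic energy, in the gas phase, at ωB97M-V/def2-TZVP//B3LYP-D3(BJ)/def2-SVP. Each kind of energy below describes one and the same saddle point.

The bare electronic energy comes first: the calculation finds a barrier in electronic energy above the reactant at its lowest located minimum at ωB97M-V/def2-TZVP//B3LYP-D3(BJ)/def2-SVP in the gas phase that comes to 32.6 kcal/mol. The blind forecast of 30.0 kcal/mol for the barrier in electronic energy above the reactant at its lowest located minimum at ωB97M-V/def2-TZVP//B3LYP-D3(BJ)/def2-SVP in the gas phase came out 2.6 kcal/mol too low.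

Zero-point energy brings us to a barrier in electronic energy with zero-point energy above the reactant at its lowest located minimum at ωB97M-V/def2-TZVP//B3LYP-D3(BJ)/def2-SVP in the gas phase that comes to 31.2 kcal/mol.

The next quantity is the heat taken up at constant pressure on the way to the saddle point, thermal motion included. For this kind of energy, the calculation has a barrier in enthalpy above the reactant at its lowest located minimum at ωB97M-V/def2-TZVP//B3LYP-D3(BJ)/def2-SVP in the gas phase that comes to 31.1 kcal/mol.

Free energy in the harmonic treatment gives a barrier in free energy (harmonic, 1 atm) above the reactant at its lowest located minimum at ωB97M-V/def2-TZVP//B3LYP-D3(BJ)/def2-SVP in the gas phase that comes to 31.4 kcal/mol. The low-mode treatment gives a barrier in free energy (low modes after Grimme, 1 atm) above the reactant at its lowest located minimum at ωB97M-V/def2-TZVP//B3LYP-D3(BJ)/def2-SVP in the gas phase that comes to 31.4 kcal/mol. Its standard-state partner is a barrier in free energy (low modes after Grimme, 1 M) above the reactant at its lowest located minimum at ωB97M-V/def2-TZVP//B3LYP-D3(BJ)/def2-SVP in the gas phase that comes to 31.4 kcal/mol.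

Where does the step lead? The path ends with a -0.5 kcal/mol reaction energy in electronic energy between the minima at the two ends of the path at ωB97M-V/def2-TZVP//B3LYP-D3(BJ)/def2-SVP in the gas phase. Beside it stands a -0.5 kcal/mol reaction energy in electronic energy between the minima at the two ends of the path at B3LYP-D3(BJ)/def2-SVP in the gas phase. A third figure is a 0.0 kcal/mol reaction energy in electronic energy between the separate, relaxed molecules of the two sides at ωB97M-V/def2-TZVP//B3LYP-D3(BJ)/def2-SVP in the gas phase. The blind forecast of 0.5 kcal/mol for the reaction energy in electronic energy between the separate, relaxed molecules of the two sides at ωB97M-V/def2-TZVP//B3LYP-D3(BJ)/def2-SVP in the gas phase came out 0.5 kcal/mol too high, which counts as a hit.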